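The reactant `N[C:6](=[C:4]=O)/[CH:2]=[CH:8]\N` is an open chain of four labelled carbons. C4 is the central carbon of a cumulated unit: it is doubly bonded to an oxygen on one side and to C6 on the other. C6 carries an amino group and is singly bonded to C2, which bears a hydrogen. C2 is doubly bonded to C8, and C8 carries a hydrogen and the second amino group. Each end of the reacting chain thus has a heteroatom directly attached, oxygen on C4 and nitrogen on C8, and a further nitrogen sits on the inner carbon C6.

The product `N[C:6]1=[CH:2][CH:8](N)[C:4]1=O` is a ring of four carbons. Comparison of the two drawings gives the bookkeeping. C8-C4 forms and closes the ring. C6-C4 drops to a single bond. C6-C2 rises to a double bond. C2-C8 drops to a single bond. The carbon-oxygen double bond on C4 is drawn double on both sides, and both amino groups stay where they were. The reacting atoms in the transition state make up a ring of four atoms, the same four carbons that end up in the product ring.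

The drawings leave several matters open. How long is C8-C4 where the bond changes set in, and what does the molecule cost in energy there? Where in that stretch does the transition state lie? How high is the barrier, and does the path pass through any intermediate stage?

Two conventions are needed to follow the path. For the energies, unless something else is named, an energy here is an electronic energy at B3LYP-D3(BJ)/def2-SVP in the gas phase, and a barrier is counted from the minimum at the reactant end of the path. For the bonding, the bond orders are of Wiberg's kind, in the IAO basis.

On the course of the reaction as a whole, the calculation finds that the path runs in one stage. The ring-closing contact between the two chain ends is the thing to look at near the start of the stretch. According to the calculation, 4% into the stretch of the path in which the bonds change, the electronic energy at B3LYP-D3(BJ)/def2-SVP in the gas phase stands at 18.4 kcal/mol above the minimum at the reactant end of the path; C8-C4 is 2.53 Å long (bond order 0.11).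

The next matter is the position of the saddle point. The calculation finds that the transition state comes at 38% of the stretch of the path in which the bonds change, and judged by how far the bond changes have come, the transition state is early.

Beyond the saddle point the ring-closing bond remains the coordinate to watch. For its progress the calculation gives that C8-C4 reaches half of its change at 47% of the stretch of the path in which the bonds change. A point close by shows length, bond order and energy side by side: 51% into the stretch of the path in which the bonds change, the electronic energy at B3LYP-D3(BJ)/def2-SVP in the gas phase stands at 27.5 kcal/mol above the minimum at the reactant end of the path; C8-C4 is 2.10 Å long (bond order 0.52).

What remains is the height of the climb. For the path itself the calculation gives a barrier of 29.9 kcal/mol in electronic energy above the minimum at the reactant end of the path at B3LYP-D3(BJ)/def2-SVP in the gas phase. On the same geometries the second treatment gives a barrier of 32.8 kcal/mol in electronic energy above the minimum at the reactant end of the path at ωB97M-V/def2-TZVP//B3LYP-D3(BJ)/def2-SVP in the gas phase.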